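In `C/[CH:2]=[C:6](/C)[CH:8]=O>>C[CH2:2][C:6](C)=[C:8]=O`, the bond to make is C2-H8 and the bond to break is C8-H8. A carbon-hydrogen bond forms, a carbon-hydrogen bond breaks, a carbon-carbon single bond becomes a double bond and a carbon-carbon double bond becomes a single bond: this step and the other members of its class, steps that start from one molecule, taken from a public data set and computed anew, share this pattern of bonds. The class takes in which changing bonds share an atom and leaves out all else in a structure; in size the members go up to 8 non-hydrogen atoms.

The reactant is an unsaturated aldehyde with five carbon atoms, its carbonyl carbon C8 bonded directly to one end of a carbon-carbon double bond. C8 carries the doubly bonded oxygen and H8, the aldehyde hydrogen. C6, the middle atom of the chain C2, C6, C8, carries a methyl group and no hydrogen. C2 carries a methyl group and one hydrogen of its own, and as drawn the two methyl groups stand trans across the C6-C2 double bond. H8 leaves C8 and lands on C2, two bonds away, with C6 between them. At the saddle point C2, C6, C8 and H8 form a ring of four atoms. C6-C8 rises to a double bond and C6-C2 drops to a single bond. The product is a ketene: C8 now bears no hydrogen, C6 bears a methyl group and a new ethyl group, and C2 is the methylene carbon of that ethyl group, holding the former H8 and its original hydrogen.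

Geometries from B3LYP-D3(BJ)/def2-SVP; on them electronic energies in the gas phase, barriers from the minimum at the reactant end of the path. Between M06-2X/def2-TZVP and ωB97M-V/def2-TZVP this step's barrier moves by -1.6 kcal/mol: from 74.8 kcal/mol to 73.2 kcal/mol. Among the 194 steps of its class computed alike the median move is -1.3 kcal/mol; between -1.9 kcal/mol and -0.7 kcal/mol lie eight of ten: this step lies inside that span. The barrier at ωB97M-V/def2-TZVP of a next step computed alike is estimated by its barrier at M06-2X/def2-TZVP with the class's median added, give or take 0.6 kcal/mol: of the steps counted, eight of ten or more bear that out. 1.6 kcal/mol is this step's miss with nothing added, 0.3 kcal/mol its miss with the median added (74.8 kcal/mol gives 73.5 kcal/mol, against 73.2 kcal/mol at ωB97M-V/def2-TZVP); the second is within the allowance. This step is itself among the 194 steps counted.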